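The forecaster reasoned from `CC(=O)O/[CH:6]=[CH:2]/[CH:3]=[CH2:5].c1coc(C[CH:8]=[O:4])c1>>CC(=O)O[C@@H:6]1[CH:2]=[CH:3][CH2:5][C@@H:8](Cc2ccco2)[O:4]1` that an uncatalysed aldehyde and a simple open-chain diene should make a sluggish pairing. As drawn, from left to right, this step is a hetero-Diels-Alder reaction of a diene with a heterodienophile. Partner A is `[CH2:5]=[CH:3]/[CH:2]=[CH:6]/OC(C)=O`, which bears C2, C3, C5 and C6, and partner B is `[O:4]=[CH:8]Cc1ccco1`, which bears O4 and C8.

Take the drawing atom by atom. The diene chain runs C6, C2, C3, C5, with the ester group joined to C6 through its oxygen and a bare methylene end at C5. The aldehyde carbon C8 carries O4 and a methylene group that leads to the furan ring. Two bonds form, C5-C8 and C6-O4, and they close a six-membered ring of C6, C2, C3, C5, C8 and O4. In that ring O4 stands between C6 and C8, so the carbon with the ester group ends up next to the ring oxygen. C3-C2 rises to a double bond, C5-C3 and C2-C6 drop to single bonds, and C8-O4 drops to a single bond. The furan ring and the ester group appear unchanged on the product side.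

The forecaster argued that the aldehyde double bond was not strongly activated and that the furylmethyl group was merely an alkyl substituent. The forecaster judged that the barrier would reflect this sluggishness. It reasoned that the ester oxygen on C6 would push electron density into the diene. That density should gather at the remote end, C5, and C8 should be the electron-poor end of the aldehyde. The two new bonds should therefore differ in progress: C5-C8 should be well developed at the transition state, and C6-O4 should have barely begun. The forecaster pictured O4 as only loosely attached to C6. It reasoned that this mismatch would put the transition state midway in overall bonding change, and it judged that state central.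

Now the saddle point itself. The optimised structure has a single imaginary frequency of 521i cm-1, and its reacting atoms form a ring of six atoms on this exo path. Along the path the bonds change in one stage.

Start with the carbon-carbon contact. The saddle point has C5-C8 at 2.02 Å at the transition state. The forecast of 2.02 Å for C5-C8 was exactly right, which counts as a hit.

The carbon-oxygen contact comes next. The same structure has C6-O4 at 2.09 Å. The forecast of 2.40 Å for C6-O4 was 0.31 Å too long. At the far end of the path the two new bonds stand with C5-C8 at 1.53 Å at the product end of the path and C6-O4 at 1.39 Å.

How far have the bonds come? By bond order is meant the Wiberg bond order in the IAO basis, by charge the IAO charge, at B3LYP-D3(BJ)/def2-SVP. The saddle point carries C5-C8 with a bond order of 0.48 at the transition state and C6-O4 with a bond order of 0.29. Along the diene chain stand C3-C2 with a bond order of 1.43, C5-C3 with a bond order of 1.40 and C2-C6 with a bond order of 1.41. In the aldehyde part there is C8-O4 with a bond order of 1.44. Counted as progress, C5-C8 has made 49% of its change in bond order, and C6-O4 has made 29% of its change in bond order. On average the two forming bonds stand at 39% of their change in bond order, with a synchronicity of 0.74 at the transition state. In the motion across the saddle, C5-C8 makes up 77% of the stretching of the two forming bonds in the imaginary mode, and C6-O4 makes up 23% of the stretching of the two forming bonds in the imaginary mode. The blind forecast that the transition state would be central does not hold: the transition state is early.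

Charge moves between the two molecules as well: partner A has given up 0.25 e of charge at the transition state, and partner B has taken up 0.25 e of charge at the transition state. The oxygen of the aldehyde goes from -0.39 e on O4 at the reactant end of the path to -0.49 e on O4 at the transition state. The orbitals of the separate partners can be set side by side too. The two ways of pairing them give a gap of 5.3 eV from the HOMO of partner A to the LUMO of partner B at B3LYP-D3(BJ)/def2-SVP and a gap of 5.1 eV from the HOMO of partner B to the LUMO of partner A at B3LYP-D3(BJ)/def2-SVP.

What remains is the energy. Here the level is ωB97M-V/def2-TZVP//B3LYP-D3(BJ)/def2-SVP in the gas phase, energies are told in electronic energy and a barrier is measured from the separated molecules, save where something else is named. The whole step comes out with a -35.7 kcal/mol reaction energy at ωB97M-V/def2-TZVP//B3LYP-D3(BJ)/def2-SVP in the gas phase, in electronic energy, between the separate, relaxed molecules of the two sides. Next, the cost of the climb, split by partner. The 24.7 kcal/mol of electronic energy to distort partner A, the 16.1 kcal/mol of electronic energy to distort partner B and the electronic interaction energy of -27.4 kcal/mol between them add up to the barrier of 13.4 kcal/mol in electronic energy above the separated molecules at B3LYP-D3(BJ)/def2-SVP in the gas phase. Swapping the medium is one more check on that climb. At B3LYP-D3(BJ)/def2-SVP, in electronic energy, the SMD (solvation model based on density) continuum model of toluene in place of the gas phase raises the barrier, counted from the separated molecules, by 1.4 kcal/mol. At B3LYP-D3(BJ)/def2-SVP, in electronic energy, the SMD (solvation model based on density) continuum model of acetonitrile in place of the gas phase raises the barrier, counted from the separated molecules, by 2.2 kcal/mol. Last comes the barrier itself, across the methods. On the geometries optimised at B3LYP-D3(BJ)/def2-SVP, the saddle point's and those of the minima on both sides, the barrier in electronic energy above the separated molecules in the gas phase comes to 13.4 kcal/mol at B3LYP-D3(BJ)/def2-SVP, 15.5 kcal/mol at M06-2X/6-31G(d), 11.8 kcal/mol at PBE0-D3(BJ)/def2-SVP, 20.4 kcal/mol at ωB97X-D/def2-TZVP and 18.7 kcal/mol at ωB97M-V/def2-TZVP. The blind forecast of 28.0 kcal/mol for the barrier in electronic energy above the separated molecules at ωB97M-V/def2-TZVP//B3LYP-D3(BJ)/def2-SVP in the gas phase was 9.3 kcal/mol too high.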